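Which bonds have to be made and broken in `CC(=O)N(C)C[C:9]#[CH:1].C[S:3][OH:7]>>CC(=O)N(C)C[C:9](=[CH2:1])[S@:3](C)=[O:7]`? As drawn, from left to right, this step is a syn addition of a sulfenic acid to an alkyne over five centres, giving the vinyl sulfoxide.

Look at the left side, where you have two molecules. One is `[CH:1]#[C:9]CN(C)C(C)=O`, a terminal alkyne linked by a methylene group to the nitrogen of a tertiary amide. In it, C1 is the terminal alkyne carbon, with one hydrogen, and C9 is the inner alkyne carbon. The other is `C[S:3][OH:7]`, the sulfenic acid, a short chain of methyl group, S3, O7 and H7.

What stands on the right? One molecule, `[CH2:1]=[C:9](CN(C)C(C)=O)[S@:3](C)=[O:7]`, the vinyl sulfoxide. Which bonds are new? C1-H7 forms, and C9-S3 forms. Which bond is gone? O7-H7 breaks. The five atoms at the centre of the change are C1, C9, S3, O7 and H7.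

Where do the two ends of the sulfenic acid end up? H7 is now one of two hydrogens on C1, a methylene end. S3 is now bonded to C9, the carbon that bears the methylene group leading to the amide nitrogen. What has become of the alkyne? C1-C9 is drawn as a triple bond on the left and as a double bond on the right. Sulfur and oxygen are joined by a single bond on the left and by a double bond on the right. The product is drawn with a defined configuration at S3.

Both reaction energies are differences between the separate, relaxed molecules of the two sides, product side less reactant side; energies, geometries and harmonic frequencies alike come from B3LYP-D3(BJ)/def2-SVP, gas phase; the class is one in which two molecules become one; each species counts as an ideal gas at 1 atm, 298.15 K. For this step the calculation gives a reaction energy of -31.6 kcal/mol in electronic energy and of -15.3 kcal/mol in free energy: its correction is +16.3 kcal/mol. +14.1 kcal/mol is the entropy term by itself: two freely moving molecules have become one, which trades translation and rotation for vibration; the remaining +2.2 kcal/mol of the correction comes from zero-point energy and thermal enthalpy. Class aside, over 22,021 computed steps in which two molecules become one, none larger than 28 non-hydrogen atoms, the correction has a median of +18.1 kcal/mol, and four in five lie between +16.1 kcal/mol and +19.7 kcal/mol; for a similar step of a class not counted here: add 18.1 kcal/mol to its electronic reaction energy; margin 2.0 kcal/mol. That margin comes from the classes counted, most of them cycloadditions, and does not hold for every class: many steps that join two molecules add only about 15 kcal/mol. In this class by itself 289 steps are counted: a median correction of +15.2 kcal/mol, with four in five from +14.0 kcal/mol to +16.5 kcal/mol; this step lies inside that range. On a further step of the class the estimate of the reaction energy in free energy is its electronic reaction energy plus 15.2 kcal/mol, give or take 1.3 kcal/mol (how far that range reaches from its median); what the margin covers is the correction's spread, not the error of a reaction energy. For this step the count of molecules alone leads to -13.5 kcal/mol, the calculation to -15.3 kcal/mol: a gap of 1.8 kcal/mol, inside the count's margin of 2.0 kcal/mol. Worked with the class's median, -31.6 kcal/mol plus 15.2 kcal/mol comes to -16.4 kcal/mol, 1.1 kcal/mol from the computed -15.3 kcal/mol, inside the class's margin of 1.3 kcal/mol; of the two the class's rule lands nearer.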